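Before trusting any barrier for this step, I want to know what moves. The reactant `C[C:7]1=[N:4][NH:1][C:6](C)([C:9](=O)O)C1` is a five-membered ring holding two neighbouring nitrogen atoms. C6 carries a methyl group and the carboxylic acid group, whose carbon is C9, and C6 is bonded to N1, which bears a hydrogen. C7 carries a methyl group and is drawn with a double bond to N4. A ring methylene joins C6 and C7. In the product `C[C@:7]1([C:9](=O)O)C[C-:6](C)[NH+:1]=[N:4]1` the acid group stands on C7. So C6-C9 breaks and C9-C7 forms, and the acid group has crossed the ring. As drawn, C6 then bears a negative formal charge and N1 a positive one, and the double bond lies between the two nitrogen atoms. At the saddle point the reacting atoms form a ring of four atoms.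

What does such a shift cost, and by which convention is the cost counted? The convention comes ahead of any number: unless something else is named, an energy here is an electronic energy at B3LYP-D3(BJ)/def2-SVP in the gas phase, and a barrier is counted from the minimum at the reactant end of the path. The calculation gives a barrier of 50.9 kcal/mol in electronic energy above the minimum at the reactant end of the path at B3LYP-D3(BJ)/def2-SVP in the gas phase. Where does the path end? The calculation gives a reaction energy of 25.2 kcal/mol in electronic energy between the minima at the two ends of the path at B3LYP-D3(BJ)/def2-SVP in the gas phase.

How firmly does the barrier stay put when the level changes while the geometries are kept? The same functional with its dispersion term left off comes next, and the calculation gives a barrier of 51.4 kcal/mol in electronic energy above the minimum at the reactant end of the path at B3LYP/def2-SVP//B3LYP-D3(BJ)/def2-SVP in the gas phase. By the calculation, going from B3LYP-D3(BJ)/def2-SVP to B3LYP/def2-SVP//B3LYP-D3(BJ)/def2-SVP, in electronic energy in the gas phase, moves the barrier, counted from the minimum at the reactant end of the path, by 0.5 kcal/mol, which counts as about the same. For the reaction energy it gives a reaction energy of 24.9 kcal/mol in electronic energy between the minima at the two ends of the path at B3LYP/def2-SVP//B3LYP-D3(BJ)/def2-SVP in the gas phase.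

What does another functional with another basis set give? The calculation yields a barrier of 53.4 kcal/mol in electronic energy above the minimum at the reactant end of the path at M06-2X/def2-TZVP//B3LYP-D3(BJ)/def2-SVP in the gas phase. By the calculation, going from B3LYP-D3(BJ)/def2-SVP to M06-2X/def2-TZVP//B3LYP-D3(BJ)/def2-SVP, in electronic energy in the gas phase, raises the barrier, counted from the minimum at the reactant end of the path, by 2.5 kcal/mol. Beside it stands a reaction energy of 28.2 kcal/mol in electronic energy between the minima at the two ends of the path at M06-2X/def2-TZVP//B3LYP-D3(BJ)/def2-SVP in the gas phase.

And the remaining functional? Here the calculation gives a barrier of 53.6 kcal/mol in electronic energy above the minimum at the reactant end of the path at ωB97M-V/def2-TZVP//B3LYP-D3(BJ)/def2-SVP in the gas phase, with a reaction energy of 29.2 kcal/mol in electronic energy between the minima at the two ends of the path at ωB97M-V/def2-TZVP//B3LYP-D3(BJ)/def2-SVP in the gas phase. By the calculation, going from B3LYP-D3(BJ)/def2-SVP to ωB97M-V/def2-TZVP//B3LYP-D3(BJ)/def2-SVP, in electronic energy in the gas phase, raises the barrier, counted from the minimum at the reactant end of the path, by 2.7 kcal/mol.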